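On seeing `C/[C:6](O)=[C:1](/O)[NH:8][C:7](N)=O` beside `[H]/[N:8]=[C:1](\O)[C:6](C)(O)[C:7](N)=O`, the forecaster thought of a carbamoyl carbon moving from nitrogen to carbon. The drawn structures say what must happen. C7 is joined to N8 in the reactant and to C6 in the product. N8-C7 breaks and C7-C6 forms. C6 ends with four single bonds, to a methyl group, a hydroxyl group, C1 and C7.

What would the crossing look like? The forecaster pictured C7 bridging N8 and C6 while the enol carbon attacked the carbonyl carbon. It reasoned that the four reacting atoms would close a small ring with poor overlap. The forecaster argued that a shift of this kind would have no favourable orbital path, so the barrier should be high.

Where on the path would the saddle point lie? The forecaster assumed that the step would cost energy. It reasoned that a good urea-type amide would be given up for an imidic acid and a quaternary carbon. The forecaster concluded that the transition state should therefore be late. It expected the new carbon-carbon bond to be substantially developed there, and it expected the old nitrogen-carbon bond to be moderately stretched beyond an amide length.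

Now the geometry of the calculation. The reacting atoms form a ring of four atoms at the saddle point. The optimised saddle point has C7-C6 at 1.94 Å at the transition state, to be set against C7-C6 at 1.55 Å at the product end of the path. On this distance, the blind forecast of 2.02 Å for C7-C6 at the transition state came out 0.08 Å too long, which counts as a hit.

The other bond of the pair is the one that must go. It starts with N8-C7 at 1.40 Å at the reactant end of the path, and the saddle point shows N8-C7 at 1.52 Å at the transition state. The forecast of 1.88 Å for N8-C7 came out 0.36 Å too long.

How far have the two bonds come in terms of bond order? A word on terms: by bond order is meant the Wiberg bond order in the IAO basis, by charge the IAO charge, at B3LYP-D3(BJ)/def2-SVP. The computed structure carries a bond order of 0.44 for C7-C6 at the transition state and a bond order of 0.82 for N8-C7. In shares of the whole change, C7-C6 has covered 48% of the way to its product bond order, while N8-C7 has covered 23% of the way to its product bond order. As for the pair, the two forming and breaking bonds have made 36% of their change in bond order on average. Concerning the place of the saddle point on the path, the blind forecast that the transition state would be late does not hold: the saddle point is early.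

The two bonds that only change their order can be asked about as well. The calculation finds a bond order of 1.39 for N8-C1 at the transition state and a bond order of 1.15 for C1-C6. Along the path the bonds change in one stage.

What is left is the energy. The convention comes before the numbers: energies are given in electronic energy at ωB97M-V/def2-TZVP//B3LYP-D3(BJ)/def2-SVP in the gas phase, unless something else is named, and a barrier is counted from the minimum at the reactant end of the path. From one end of the path to the other, the calculation yields a reaction energy in electronic energy between the minima at the two ends of the path at ωB97M-V/def2-TZVP//B3LYP-D3(BJ)/def2-SVP in the gas phase that comes to -13.0 kcal/mol. The forecaster's assumption that the step would cost energy does not hold at this level. How high is the climb? Passing through the ring of four atoms takes a 56.0 kcal/mol barrier in electronic energy above the minimum at the reactant end of the path at ωB97M-V/def2-TZVP//B3LYP-D3(BJ)/def2-SVP in the gas phase. For this height, the blind forecast of 44.0 kcal/mol for the barrier in electronic energy above the minimum at the reactant end of the path at ωB97M-V/def2-TZVP//B3LYP-D3(BJ)/def2-SVP in the gas phase came out 12.0 kcal/mol too low.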